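We begin with what the forecaster has in front of it: the structures and the bonds that change, and not one number of the calculation. We write the reaction on the board as `c1(C(C)C)ccc(c(c1)Br)-n1cc(c2[c:1](cc(nc21)C)[Cl:4])C#N.c1cn[n-:7]c1>>C(c1cc(c(-n2cc(C#N)c3[c:1](cc(C)nc23)-[n:7]2nccc2)cc1)Br)(C)C.[Cl-:4]`. The step is an attack by an anion at an aromatic carbon that carries a halogen. Let us read the drawing. C1 carries the chlorine and sits in the six-membered ring, which also holds a ring nitrogen and the methyl group. The cyano group stands on the five-membered ring, and the nitrogen of that ring carries an aryl ring with a bromine and an isopropyl group. N7 is a nitrogen of the pyrazolide. Two bonds change: C1-N7 forms and C1-Cl4 breaks.

Now the forecast, told briefly. The forecaster reasoned that the ring nitrogen para to C1 could take up negative charge. It thought the cyano group would add further pull. The forecaster judged the ring only moderately activated, since the pyrrole nitrogen would donate electron density into the bicycle. It expected pyrazolide to be a fairly weak nucleophile and chloride a good leaving group. The nucleophile should have to push electron density into the ring before chloride departs. The forecaster therefore expected a fairly tight C1-N7 bond and a carbon-chlorine bond stretched only moderately. It expected the barrier to come from two costs: the anion would give up its delocalisation, and the ring would give up its intact pi system.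

We turn to the calculation.

Both geometries and energies come from the neural network potential OrbMol v2. On the board, energies are gas-phase free energy (1 atm, 298 K, low modes after Grimme), measured from the two partners' complex. This step shows a barrier of 17.3 kcal/mol. The blind guess of 14.0 kcal/mol for the barrier lay 3.3 kcal/mol too low. For the reaction as a whole we write down a -24.1 kcal/mol reaction energy, from start to end of the path, where the products lie together as one complex. Only one starting arrangement and conformer of the partners was followed.

Next we look at the saddle point itself. GFN2-xTB yielded the Wiberg bond orders and the charges. The substrate has taken up electron density at the transition state, and the pyrazolide has given up electron density at the saddle point.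

Now the new bond. In the product we find C1-N7 at 1.41 Å at the end of the path. The transition state has a C1-N7 distance of 2.00 Å at the saddle point. The forecast of 1.85 Å for C1-N7 was 0.15 Å too short. That same picture carries a bond order of 0.37 for C1-N7.

We come to the chlorine. On the reactant side we see C1-Cl4 measuring 1.73 Å at the path's reactant end. The transition state has a bond order of 0.92 for C1-Cl4 in the transition structure and C1-Cl4 measuring 1.77 Å at the saddle point. The forecast of 2.12 Å for C1-Cl4 proved 0.35 Å too long. The potential was trained to match ωB97M-V with def2-TZVPD. The energy of the saddle point was lowered by three tenths of a kcal/mol, to match DFT on like steps.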